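`C=[N:2][CH2:8][O:4][CH2:9]C`

On C8, a methylene carbon, sit the oxygen O4 of an ethoxy group and the nitrogen N2 of an imine, in the step `C=[N:2][CH2:8][O:4][CH2:9]C>>[O:4]=[CH2:8].C=[N:2][CH2:9]C`. A carbon-nitrogen bond forms, a carbon-nitrogen bond breaks, a carbon-oxygen bond breaks and a carbon-oxygen single bond becomes a double bond: this pattern the step shares with the other members of its class, steps that start from one molecule, all from two public data sets, all recomputed alike. For the class it counts which bonds change and which of them share an atom, nothing else in the molecule; no member has more than 10 non-hydrogen atoms.

What does the reactant look like atom by atom? It is an open chain with no ring and no formal charge. A terminal methylene carbon is doubly bonded to N2, and N2 bears no hydrogen, its other neighbour being C8. C8 carries two hydrogens and links N2 to O4. O4 is an ether oxygen, singly bonded to C8 and to C9. C9 carries two hydrogens and a methyl group, and with that methyl group it makes up the ethyl group on O4.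

Which bonds change, and what is new at the end? C9-O4 breaks and C9-N2 forms, and the ethyl group now stands on N2 of a new imine. C8-N2 breaks and C8-O4 rises to a double bond, and C8 and O4 depart as formaldehyde, with its two hydrogens on C8.

What shape do the reacting atoms take on the way? At the saddle point N2, C8, O4 and C9 form a ring of four atoms.

Electronic energies in the gas phase, barriers from the minimum at the reactant end of the path; both levels on geometries from B3LYP-D3(BJ)/def2-SVP.

At B3LYP/def2-SVP this step's barrier is 74.0 kcal/mol, at B3LYP-D3(BJ)/def2-SVP 72.6 kcal/mol: a move by -1.4 kcal/mol. Eight of ten of the 128 steps of its class computed alike show a move between -2.0 kcal/mol and -0.4 kcal/mol, with a median of -0.9 kcal/mol: this step lies inside that span. Here the allowance outweighs the class's median move, -0.9 kcal/mol; what carries over to a next step computed alike is the barrier at B3LYP/def2-SVP plus the class's median, with an allowance of 1.1 kcal/mol, as an estimate of the barrier at B3LYP-D3(BJ)/def2-SVP: eight of ten or more of the counted steps lay inside. This step's own barriers, 74.0 kcal/mol at B3LYP/def2-SVP and 72.6 kcal/mol at B3LYP-D3(BJ)/def2-SVP, differ by 1.4 kcal/mol; the class's median added gives a sum of 73.1 kcal/mol, 0.5 kcal/mol away: within the allowance. This step is one of the 128 steps counted.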